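Look first at what is drawn: `COC(=O)[C:3]1=[C:7](C=O)[C@@H:6]2O[C@H:1]1[CH:2]=[CH:9]2>>COC(=O)[c:3]1[c:7](C=O)[cH:6]o[cH:1]1.[CH:9]#[CH:2]`. Which groups sit near the reacting atoms? The ester group stands on C3, next to C1, and the formyl group stands on C7, next to C6. The oxygen bridge joins C1 and C6, and the unsubstituted double bond between C2 and C9 spans the same two atoms. Which bonds must go? C1-C2 and C6-C9 break, so C2 and C9 leave as acetylene. The ring holding the oxygen, C1, C3, C7 and C6 stays behind as the furan.

As drawn, from left to right, this step is a retro-Diels-Alder loss of an alkyne from a 7-oxanorbornadiene to a furan.

How high should the climb be? The forecaster reasoned that opening the cage and forming the furan should ease the barrier. The forecaster argued that expelling bare acetylene would keep the barrier from being very low. For the whole step, the forecaster judged that trading two sigma bonds for two pi bonds should be costly. It expected the opening of the cage and the forming of the furan to offset that cost. It concluded that the reaction energy should still be uphill, with acetylene a poor sink.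

Now to the numbers. Unless something else is named, an energy here is an electronic energy at ωB97M-V/def2-TZVP on geometries from B3LYP-D3(BJ)/def2-SVP in the gas phase, and a barrier is counted from the reactant at its lowest located minimum. The calculation gives a barrier in electronic energy above the reactant at its lowest located minimum at ωB97M-V/def2-TZVP//B3LYP-D3(BJ)/def2-SVP in the gas phase that comes to 41.2 kcal/mol. The blind forecast of 33.0 kcal/mol for the barrier in electronic energy above the reactant at its lowest located minimum at ωB97M-V/def2-TZVP//B3LYP-D3(BJ)/def2-SVP in the gas phase lies 8.2 kcal/mol under the calculated value.

What kind of energy is that? It is the bare electronic energy, and you can go on from there. Zero-point energy is the vibrational energy that a molecule keeps even in its lowest state. With that term included, you reach a barrier in electronic energy with zero-point energy above the reactant at its lowest located minimum at ωB97M-V/def2-TZVP//B3LYP-D3(BJ)/def2-SVP in the gas phase that comes to 37.9 kcal/mol. Take enthalpy and you find a barrier in enthalpy above the reactant at its lowest located minimum at ωB97M-V/def2-TZVP//B3LYP-D3(BJ)/def2-SVP in the gas phase that comes to 38.5 kcal/mol. Free energy is the next stop, and the step needs a barrier in free energy (harmonic, 1 atm) above the reactant at its lowest located minimum at ωB97M-V/def2-TZVP//B3LYP-D3(BJ)/def2-SVP in the gas phase that comes to 37.3 kcal/mol. Treat the low modes differently and the step needs a barrier in free energy (low modes after Grimme, 1 atm) above the reactant at its lowest located minimum at ωB97M-V/def2-TZVP//B3LYP-D3(BJ)/def2-SVP in the gas phase that comes to 37.4 kcal/mol. The standard state is the last switch, and here you find a barrier in free energy (harmonic, 1 M) above the reactant at its lowest located minimum at ωB97M-V/def2-TZVP//B3LYP-D3(BJ)/def2-SVP in the gas phase that comes to 37.3 kcal/mol and a barrier in free energy (low modes after Grimme, 1 M) above the reactant at its lowest located minimum at ωB97M-V/def2-TZVP//B3LYP-D3(BJ)/def2-SVP in the gas phase that comes to 37.4 kcal/mol.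

Now keep the geometries and change the level. The barrier in electronic energy above the reactant at its lowest located minimum in the gas phase, always with the saddle point and the minima on both sides as optimised at B3LYP-D3(BJ)/def2-SVP, comes to 36.8 kcal/mol at B3LYP-D3(BJ)/def2-SVP, 40.4 kcal/mol at M06-2X/6-31G(d), 43.2 kcal/mol at ωB97X-D/def2-SVP, 42.0 kcal/mol at ωB97X-D/def2-TZVP and 41.2 kcal/mol at ωB97M-V/def2-TZVP. Set each against the geometry's own level. Going from B3LYP-D3(BJ)/def2-SVP to M06-2X/6-31G(d)//B3LYP-D3(BJ)/def2-SVP, in electronic energy in the gas phase, raises the barrier, counted from the reactant at its lowest located minimum, by 3.6 kcal/mol. Likewise, going from B3LYP-D3(BJ)/def2-SVP to ωB97X-D/def2-SVP//B3LYP-D3(BJ)/def2-SVP, in electronic energy in the gas phase, raises the barrier, counted from the reactant at its lowest located minimum, by 6.5 kcal/mol. In the same way, going from B3LYP-D3(BJ)/def2-SVP to ωB97X-D/def2-TZVP//B3LYP-D3(BJ)/def2-SVP, in electronic energy in the gas phase, raises the barrier, counted from the reactant at its lowest located minimum, by 5.2 kcal/mol.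

What does a continuum medium do? Going from the gas phase to a conductor-like polarizable continuum model of acetonitrile at B3LYP-D3(BJ)/def2-SVP, in electronic energy, moves the barrier, counted from the reactant at its lowest located minimum, by 0.0 kcal/mol, which counts as about the same. Likewise, going from the gas phase to a conductor-like polarizable continuum model of toluene at B3LYP-D3(BJ)/def2-SVP, in electronic energy, moves the barrier, counted from the reactant at its lowest located minimum, by 0.0 kcal/mol, which counts as about the same. One more pair remains. Going from the gas phase to the SMD (solvation model based on density) continuum model of acetonitrile at B3LYP-D3(BJ)/def2-SVP, in electronic energy, raises the barrier, counted from the reactant at its lowest located minimum, by 1.3 kcal/mol. In the same way, going from the gas phase to the SMD (solvation model based on density) continuum model of toluene at B3LYP-D3(BJ)/def2-SVP, in electronic energy, raises the barrier, counted from the reactant at its lowest located minimum, by 1.5 kcal/mol.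

And where does the step lead? The path carries a 12.9 kcal/mol reaction energy in electronic energy between the minima at the two ends of the path at ωB97M-V/def2-TZVP//B3LYP-D3(BJ)/def2-SVP in the gas phase. The geometry's own level shows a 9.9 kcal/mol reaction energy in electronic energy between the minima at the two ends of the path at B3LYP-D3(BJ)/def2-SVP in the gas phase. The products show a 16.5 kcal/mol reaction energy in electronic energy between the separate, relaxed molecules of the two sides at ωB97M-V/def2-TZVP//B3LYP-D3(BJ)/def2-SVP in the gas phase. The blind forecast of 8.0 kcal/mol for the reaction energy in electronic energy between the separate, relaxed molecules of the two sides at ωB97M-V/def2-TZVP//B3LYP-D3(BJ)/def2-SVP in the gas phase lies 8.5 kcal/mol under the calculated value.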